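`[H]/N=[CH:6]\[CH:7](C=C)[NH:9][O:4]C`

A: Start with the bonds. C6-O4 forms. C6-C7 breaks, and O4-N9 breaks as well. C7-N9, drawn single in the reactant, rises to a double bond in the product.

B: Give me the structures, so that I can place the labels.

A: The reactant is `[H]/N=[CH:6]\[CH:7](C=C)[NH:9][O:4]C`. C7 carries a vinyl group, the imine carbon C6, and the nitrogen N9. N9 holds the methoxy oxygen O4.

B: So the methoxy group leaves the nitrogen and ends up on the imine carbon. What comes out?

A: Two fragments: `[H]/[N:9]=[CH:7]\C=C`, which keeps C7, N9 and the vinyl group, and `[H]/N=[CH:6]\[O:4]C`, which keeps C6 and O4.

B: And the reacting atoms at the saddle point?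

A: O4, N9, C7 and C6 form a ring of four atoms there. The saddle point and the minima on both sides of it were optimised at B3LYP-D3(BJ)/def2-SVP; every other level is a single point on those geometries.

B: Then my questions are these. How high is the barrier at the level of the geometries? What does the dispersion term do to it? What does a change to each of the two other levels do to it?

A: The convention comes before any energy: what follows is electronic energy at B3LYP-D3(BJ)/def2-SVP in the gas phase wherever nothing else is named, with each barrier counted from the minimum at the reactant end of the path.

B: Fine. Shifts before barriers, please, beginning with the dispersion term.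

A: For this saddle point, at B3LYP-D3(BJ)/def2-SVP, in electronic energy, the D3(BJ) dispersion term moves the barrier, counted from the minimum at the reactant end of the path, by 0.7 kcal/mol, which counts as about the same.

B: Next, the two single-point levels with their own basis set.

A: As for the first of them, in electronic energy in the gas phase, the change from B3LYP-D3(BJ)/def2-SVP to M06-2X/def2-TZVP//B3LYP-D3(BJ)/def2-SVP raises the barrier, counted from the minimum at the reactant end of the path, by 10.5 kcal/mol. As for the second, in electronic energy in the gas phase, the change from B3LYP-D3(BJ)/def2-SVP to ωB97M-V/def2-TZVP//B3LYP-D3(BJ)/def2-SVP raises the barrier, counted from the minimum at the reactant end of the path, by 8.1 kcal/mol.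

B: Now the barriers themselves, in that order of levels.

A: In the calculation, with the saddle point and the minima on both sides kept as optimised at B3LYP-D3(BJ)/def2-SVP, the barrier in electronic energy above the minimum at the reactant end of the path in the gas phase comes to 56.2 kcal/mol at B3LYP-D3(BJ)/def2-SVP, 56.9 kcal/mol at B3LYP/def2-SVP, 66.7 kcal/mol at M06-2X/def2-TZVP and 64.3 kcal/mol at ωB97M-V/def2-TZVP.

B: Then the reaction energies. What lies between the two ends of the path at the level of the geometries?

A: The optimised minima give a -34.1 kcal/mol reaction energy in electronic energy between the minima at the two ends of the path at B3LYP-D3(BJ)/def2-SVP in the gas phase.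

B: And with the dispersion term left out?

A: That single point yields a -35.5 kcal/mol reaction energy in electronic energy between the minima at the two ends of the path at B3LYP/def2-SVP//B3LYP-D3(BJ)/def2-SVP in the gas phase.

B: The remaining two?

A: One of them has a -32.5 kcal/mol reaction energy in electronic energy between the minima at the two ends of the path at M06-2X/def2-TZVP//B3LYP-D3(BJ)/def2-SVP in the gas phase. The other comes out with a -32.2 kcal/mol reaction energy in electronic energy between the minima at the two ends of the path at ωB97M-V/def2-TZVP//B3LYP-D3(BJ)/def2-SVP in the gas phase.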